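On the imine side, `[H]/[N:6]=[CH:2]/C` has a methyl group and a hydrogen on C2, and C2 is double-bonded to N6, which bears a single hydrogen of its own. On the alcohol side, `C[CH:7](C)[CH2:8][OH:9]` has H9 on O9, and O9 is bonded to the methylene carbon C8. Next to C8 stands C7, which carries two methyl groups and a hydrogen, and this makes C7 the centre of an isopropyl group.

The step as drawn is `[H]/[N:6]=[CH:2]/C.C[CH:7](C)[CH2:8][OH:9]>>C[CH:2]([NH2:6])[CH:7](C)C.[O:9]=[CH2:8]`. Reading the two sides against each other, C7-C2 forms and H9-N6 forms, while C7-C8 breaks and O9-H9 breaks. C2-N6 drops to a single bond, and C8-O9 rises to a double bond. What remains of the alcohol is `[CH2:8]=[O:9]`, and the imine becomes `C[CH:7](C)[CH:2](C)[NH2:6]`, with C2 carrying the methyl group, the isopropyl group, a hydrogen and an amino group. The reacting atoms C2, N6, H9, O9, C8 and C7 form a ring of six atoms at the transition state.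

From these structures one would expect the two halves of the ring to differ in cost. The forecaster reasoned that a proton moving between oxygen and nitrogen would be cheap. It reasoned that a secondary carbon passing from one carbon to another would be expensive, because that carbon would have to be partly bonded to two centres at once. The forecaster expected the proton to run ahead, so that O9-H9 would give way before C7-C8. It judged that the heavy-atom reorganisation would reach its critical point only after that, and that the energetic summit would therefore sit late on the coordinate. The forecaster pictured a single transition state on a path of two recognisable stages, the proton shift and then the alkyl migration. A migrating carbon should cost more than a migrating hydrogen would, and the forecaster guessed its barrier accordingly.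

The path itself can now be followed from the reactant end. What follows is electronic energy at B3LYP-D3(BJ)/def2-SVP in the gas phase wherever nothing else is named, with each barrier counted from the complex of the two partners. The bond orders are of Wiberg's kind, in the IAO basis. The atoms to watch are the hydrogen H9 between O9 and N6, and the carbon C7 between C8 and C2, so each stop on the path is read through the same four bonds. 25% into the stretch of the path in which the bonds change, the electronic energy at B3LYP-D3(BJ)/def2-SVP in the gas phase stands at 65.7 kcal/mol above the complex of the two partners; C7-C2 is 2.61 Å long (bond order 0.10), H9-N6 is 1.18 Å long (0.57), C7-C8 is 2.03 Å long (0.67), O9-H9 is 1.40 Å long (0.32).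

The summit of the path is the next thing to locate. The transition state comes at 40% of the stretch of the path in which the bonds change. On the placing of that summit, the blind forecast that the transition state would be late holds: judged by how far the bond changes have come, the transition state is late. How high it stands is the following question. The climb comes out as a 70.9 kcal/mol barrier in electronic energy above the complex of the two partners at B3LYP-D3(BJ)/def2-SVP in the gas phase. Beside it stands a 78.3 kcal/mol barrier in electronic energy above the complex of the two partners at ωB97M-V/def2-TZVP//B3LYP-D3(BJ)/def2-SVP in the gas phase. The blind forecast of 52.0 kcal/mol for the barrier in electronic energy above the complex of the two partners at B3LYP-D3(BJ)/def2-SVP in the gas phase was 18.9 kcal/mol too low.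

Do the bonds change together or one after the other? For the hydrogen in transit, along the path O9-H9 and H9-N6 change together. O9-H9 is half changed at 23% of the stretch of the path in which the bonds change, and H9-N6 is half changed at 23% of that stretch. Turning to the carbon skeleton, along the path C7-C2 lags behind C7-C8. C7-C8 is half changed at 35% of the stretch of the path in which the bonds change, and C7-C2 is half changed at 56% of that stretch. Across the two halves of the ring, along the path O9-H9 changes before C7-C2. The blind forecast that O9-H9 would change before C7-C8 along the path has the numbers leaning in its favour: they put O9-H9 ahead, though not by enough on every measure for a firm call. As to the form of the whole path, the forecast that the path would run in two stages does not hold: the path has a single stage.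

The same four bonds are worth reading again past the summit. 73% into the stretch of the path in which the bonds change, the electronic energy at B3LYP-D3(BJ)/def2-SVP in the gas phase stands at 60.1 kcal/mol above the complex of the two partners; C7-C2 is 2.16 Å long (bond order 0.66), H9-N6 is 1.02 Å long (0.87), C7-C8 is 2.55 Å long (0.09), O9-H9 is 1.95 Å long (0.04). At 73% of that stretch the path is not yet at its end: the energy there lies 51.8 kcal/mol above the minimum at the product end of the path. The calculation gives an 8.3 kcal/mol reaction energy in electronic energy between the minima at the two ends of the path at B3LYP-D3(BJ)/def2-SVP in the gas phase.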